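Put this step on the board and look at it with me before you reach for any number: `[CH:6]#[N+:7][NH-:5].O=[N+]([O-])c1cccc(C[C:2]#[CH:3])c1>>O=[N+]([O-])c1cccc(C[c:2]2[cH:6][n:7][nH:5][cH:3]2)c1`. The forecaster thought that a step trading two pi bonds for two sigma bonds should run strongly downhill. It reasoned that so downhill a step should have an early transition state, with both forming bonds still long.

The step drawn here, read from left to right, is a 1,3-dipolar cycloaddition of a nitrile imine to an alkyne.

Partner A is `[CH:6]#[N+:7][NH-:5]`, which bears N5, C6 and N7, and partner B is `[CH:3]#[C:2]Cc1cccc([N+](=O)[O-])c1`, which bears C2 and C3.

Now read the drawing yourself. C2 is the alkyne carbon that carries the methylene and, through it, the ring with the nitro group, and C3 is the terminal alkyne carbon. In partner A, C6 is joined to N7, and N7 is joined to N5. C6-C2 forms and N5-C3 forms, so a ring of five atoms closes in the product.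

Which atoms meet which, then, and what should that cost? You see that C6 goes to the substituted alkyne carbon and N5 to the terminal one. The forecaster argued that the carbon end of partner A would usually prefer the free end of an alkyne. It expected this pairing to push the barrier up, but it thought the barrier should stay in the usual range for additions of this type. The forecaster judged that the methylene would insulate the nitro group from the alkyne. It reasoned that counting from the complex of the two partners would add to the height. And the two forming bonds at the saddle point? The forecaster assumed that C6 would have the larger orbital coefficient. It expected the carbon-carbon contact to be the shorter of the two, with the nitrogen-carbon contact the longer.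

That is where the forecast stops, so let us turn to the calculation. First you need the convention for the energies. Unless the sentence names something else, read every energy as electronic energy with zero-point energy at ωB97M-V/def2-TZVP on geometries from B3LYP-D3(BJ)/def2-SVP in the gas phase and every barrier as measured from the complex of the two partners.

Start with the two ends of the path, where you find a reaction energy of -99.2 kcal/mol between the minima at the two ends of the path, in electronic energy with zero-point energy at ωB97M-V/def2-TZVP//B3LYP-D3(BJ)/def2-SVP in the gas phase.

How high is the pass between them? One set of structures, the saddle point and the minima on both sides as optimised at B3LYP-D3(BJ)/def2-SVP, gives a barrier in electronic energy with zero-point energy above the complex of the two partners in the gas phase of 13.1 kcal/mol at B3LYP-D3(BJ)/def2-SVP, 11.9 kcal/mol at B3LYP-D3(BJ)/6-31G(d), 15.1 kcal/mol at M06-2X/def2-TZVP, 11.8 kcal/mol at PBE0-D3(BJ)/def2-SVP and 13.9 kcal/mol at ωB97M-V/def2-TZVP. The blind forecast of 14.0 kcal/mol for the barrier in electronic energy with zero-point energy above the complex of the two partners at ωB97M-V/def2-TZVP//B3LYP-D3(BJ)/def2-SVP in the gas phase proved 0.1 kcal/mol too high, which counts as a hit.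

What does it take to bend the two molecules into shape at the saddle point? The electronic distortion energy of partner A at B3LYP-D3(BJ)/def2-SVP in the gas phase, 11.1 kcal/mol, is larger than that of partner B, 5.8 kcal/mol. Set against that stands an electronic interaction energy of -12.0 kcal/mol between the two distorted partners at the transition state at B3LYP-D3(BJ)/def2-SVP in the gas phase.

What about the frontier orbitals? For the one pairing you have the HOMO of partner A at -6.5 eV at B3LYP-D3(BJ)/def2-SVP and the LUMO of partner B at -2.6 eV at B3LYP-D3(BJ)/def2-SVP. Now compare the two possible pairings: the gap from the HOMO of partner B to the LUMO of partner A at B3LYP-D3(BJ)/def2-SVP, 6.9 eV, is larger than the gap from the HOMO of partner A to the LUMO of partner B at B3LYP-D3(BJ)/def2-SVP, 4.0 eV.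

Let us go to the geometry of the saddle point, one contact at a time. The carbon-carbon contact comes out as C6-C2 measuring 2.33 Å at the transition state. The forecast of 2.25 Å for C6-C2 proved 0.08 Å too short, which counts as a hit.

And the nitrogen end? The optimised structure has N5-C3 measuring 2.37 Å. The forecast of 2.45 Å for N5-C3 proved 0.08 Å too long, which counts as a hit.

Those lengths need a yardstick, and the ring at the end of the path supplies one, with C6-C2 measuring 1.42 Å at the product end of the path and N5-C3 measuring 1.36 Å.

How far have the bonds come? One definition, and then we can answer that. Throughout what follows, by bond order is meant the Wiberg bond order in the IAO basis, by charge the IAO charge, at B3LYP-D3(BJ)/def2-SVP. The bond order of C6-C2 at the transition state, 0.24, and that of N5-C3, 0.22, are about the same. The bonds already present in the partners stand at the saddle point as N7-N5 with a bond order of 1.49 at the transition state, C6-N7 with a bond order of 2.13 and C2-C3 with a bond order of 2.62.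

What do the terminal atoms of partner A carry? For the carbon you can set a charge of -0.23 e on C6 at the reactant end of the path beside a charge of -0.15 e on C6 at the transition state. For the nitrogen the pair is a charge of -0.40 e on N5 at the reactant end of the path and a charge of -0.35 e on N5 at the transition state.

Now put the bond orders on a scale from start to finish. C6-C2 has made 18% of its change in bond order, and N5-C3 has made 17% of its change in bond order.

So what does the saddle point look like on the way from the partners to the ring? The blind forecast that the transition state would be early holds: the transition state is early.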